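Read the groups on the reacting atoms off the drawn step: `O=C1[C:5](=O)[O:4][CH:3]1[NH2:6]>>O=C([C:5](=O)[NH2:6])[CH:3]=[O:4]`. What changes in this step is this: a carbon-nitrogen bond forms, a carbon-nitrogen bond breaks, a carbon-oxygen bond breaks and a carbon-oxygen single bond becomes a double bond; the class of this step holds steps that start from one molecule, taken from two public data sets and computed anew, that share one pattern of such changes with it. The class takes in which changing bonds share an atom and leaves out all else in a structure; in size the members go up to 10 non-hydrogen atoms.

What is the reactant? It is a cyclic ester built on a ring of four atoms: C3, O4, C5 and a ketone carbon. C5 is the ester carbonyl carbon: it carries a doubly bonded oxygen, and its two ring neighbours are O4 and the ketone carbon. C3 shares those two ring neighbours with C5. It bears one hydrogen and the amino group, whose nitrogen is N6. You can see, then, that the nitrogen sits on one ring carbon and the carbonyl oxygen on the other.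

Which bonds change? C5-N6 forms. C5-O4 breaks. C3-N6 breaks, and C3-O4 rises to a double bond. The transition state holds C3, N6, C5 and O4 in a ring of four atoms. And what is new in the product? It is an open chain with an amide group at C5, where N6 is now bonded, and an aldehyde group at C3, with O4 as its carbonyl oxygen.

In this class one molecule passes through the saddle point; its barriers here are measured from the minimum at the reactant end of the path, at B3LYP-D3(BJ)/def2-SVP, gas phase, on that level's own geometries and harmonic frequencies. At absolute zero the vibrations still hold energy, the zero-point energy; its change up to the saddle point corrects the electronic barrier. A correction of -1.6 kcal/mol leads from this step's barrier of 45.9 kcal/mol in electronic energy to 44.3 kcal/mol with zero-point energy. 123 steps of the class are counted: their median correction is -1.9 kcal/mol, and four of five run from -2.9 kcal/mol to -1.2 kcal/mol; this step's correction lies inside that range. For a further step of the class: its electronic barrier less 1.9 kcal/mol, margin 1.0 kcal/mol: enough in at least four of five counted steps. The rule's answer for this step is 44.0 kcal/mol, the calculated barrier 44.3 kcal/mol; they part by 0.3 kcal/mol: inside the margin.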